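`CO[C@@H:6]([CH:3]=[CH2:9])[O:5][C:4](N(C)C)=[CH2:1]`

Student: How high is the boat barrier for this rearrangement, and what does the saddle point look like?

Tutor: Let me begin where the forecaster began, with nothing but the drawn structures. The forecaster pictured a shift around a cyclic array of six atoms. To the forecaster, the dimethylamino group on C4 was a strong donor that should loosen the carbon-oxygen bond at C6. It reasoned that the methoxy group on C6 should steady the positive character left on that carbon as O5 departs. Both effects, the forecaster argued, should stretch the breaking bond clearly at the saddle point, and the forming bond was expected to remain long there. The forecaster thought the step should release much heat, since the product holds an amide carbonyl and an enol ether. From that it inferred that the transition state should be early. For the barrier, the forecaster assumed a fairly easy rearrangement in the chair form and reasoned that the boat form should cost something extra for eclipsing and poorer overlap.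

Now let us walk through the structures ourselves. The reactant is `CO[C@@H:6]([CH:3]=[CH2:9])[O:5][C:4](N(C)C)=[CH2:1]` and the product is `CO/[CH:6]=[CH:3]/[CH2:9][CH2:1][C:4](N(C)C)=[O:5]`. Reading one against the other, C1-C9 forms and O5-C6 breaks. C4-O5 rises to a double bond, and C6-C3 rises to a double bond as well. C1-C4 drops to a single bond, and C3-C9 drops to a single bond. The reacting atoms form a ring of six atoms at the transition state, and its shape is the boat.

Start with the geometry of that saddle point. The optimised structure has C1-C9 measuring 2.60 Å at the transition state, against C1-C9 measuring 1.54 Å at the product end of the path. On this distance, the blind forecast of 2.35 Å for C1-C9 at the transition state came out 0.25 Å too short. Turn next to the bond that opens. In the calculation we find O5-C6 measuring 1.44 Å at the reactant end of the path and then O5-C6 measuring 1.97 Å at the transition state. The forecast of 2.05 Å for O5-C6 came out 0.08 Å too long, which counts as a hit.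

Lengths alone do not tell how far each bond has changed, and for that we need bond orders. A word on definitions: the charges are IAO charges and the bond orders are of Wiberg's kind, in the IAO basis, at B3LYP-D3(BJ)/def2-SVP. The saddle point carries a C1-C9 bond order of 0.23 at the transition state and an O5-C6 bond order of 0.38. Translated into progress, C1-C9 has covered 22% of the way to its product bond order, while O5-C6 has covered 59% of the way to its product bond order. As for the sequence, along the path C1-C9 lags behind O5-C6. The vibration that carries the molecule over the top has a single imaginary frequency of 321i cm-1. For the pair as a whole, on average the two forming and breaking bonds stand at 40% of their change in bond order at the transition state. That brings us to where the saddle point lies on the path: the blind forecast that the transition state would be early does not hold: this is a central transition state.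

Finally your question about the height. The convention comes before any energy: the level is ωB97X-D/def2-SVP//B3LYP-D3(BJ)/def2-SVP in the gas phase and the energies are given in enthalpy, unless something else is named; a barrier is counted from the reactant at its lowest located minimum. The whole step comes with a -33.9 kcal/mol reaction energy in enthalpy between the separate, relaxed molecules of the two sides at ωB97X-D/def2-SVP//B3LYP-D3(BJ)/def2-SVP in the gas phase. The climb through the boat comes out as a 22.1 kcal/mol barrier in enthalpy above the reactant at its lowest located minimum at ωB97X-D/def2-SVP//B3LYP-D3(BJ)/def2-SVP in the gas phase. Set against that number, the blind forecast of 24.0 kcal/mol for the barrier in enthalpy above the reactant at its lowest located minimum at ωB97X-D/def2-SVP//B3LYP-D3(BJ)/def2-SVP in the gas phase came out 1.9 kcal/mol too high, which counts as a hit.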